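Seeing `[C@@H]1(OC(=O)C(=C1)C)c1cc2ccc(o[c:5]2[cH:8][c:3]1OC)=O.F[C:6](F)F>>CC1C(=O)O[C@@H](C=1)C1[C:3](OC)[C@H:8]([c:5]2oc(ccc2C=1)=O)[C:6](F)(F)F`, the forecaster thought of a strongly electrophilic radical meeting a ring carbon that carries a hydrogen. The step is an addition of a small carbon radical to a carbon of a six-membered aromatic ring. As drawn, C8-C6 forms at C8, which keeps its hydrogen, and C3-C8 and C8-C5 drop to single bonds. C3 bears the methoxy group and C5 bears a ring oxygen.

What has to be known before any number? Two things: how reactive the radical is and how open C8 is to it. The forecaster reasoned that the radical would be highly reactive because the new carbon-carbon bond would be strong. It judged C8 to be the most electron-rich site of the benzo ring. The forecaster argued that the methoxy group and the ring oxygen would both feed electron density to this carbon. Both groups were expected to stabilise the forming radical and the polar transition state. The pyrone carbonyl was expected to have only a modest influence here. The forecaster assumed that the approach to C8 would be nearly unhindered. It reasoned that the lactone substituent would be too remote to interfere.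

And the height of the barrier? The forecaster expected a clearly exothermic addition and therefore an early transition state. It reasoned that the two donors would trim the barrier, and that some lost aromatic character would have to be paid for. It concluded that an early transition state would mean a long forming bond, with C8 hardly pyramidalised.

Now each of these claims needs its number. Counting starts at the separate molecules, with gas-phase electronic energy. The neural network potential OrbMol v2 produced both geometries and energies.

What is the balance between the two sides? It comes to a -19.6 kcal/mol reaction energy between the separate, relaxed molecules of both sides. That leaves the climb itself. The computation returns a 3.3 kcal/mol barrier. The blind guess of 3.0 kcal/mol for the barrier turned out 0.3 kcal/mol too low. The path began from one initial conformer.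

How do the ring bonds at C8 compare across the three pictures? The reactant has C3-C8 at 1.38 Å at the path's start and a C8-C5 distance of 1.39 Å in the path's first minimum. The transition state has C3-C8 of length 1.41 Å in the transition state and a C8-C5 distance of 1.42 Å at the transition state. The product has C3-C8 at 1.51 Å at the path's product end and a C8-C5 distance of 1.50 Å at the product end of the path.

One bond remains to be asked about, the new one. The product has a C8-C6 distance of 1.54 Å at the product end of the path, and the transition state shows C8-C6 measuring 2.16 Å in the transition state. The forecast of 2.35 Å for C8-C6 proved 0.19 Å too long. The potential aims to copy ωB97M-V/def2-TZVPD. To match DFT on like steps, the energy of the separated reactants was raised by four tenths of a kcal/mol.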